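Which nitrogen of this azide ends up on which carbon of the alkene when the two molecules join into a ring?

Let us start with what the drawings show, and take the azide first: `CS(=O)(=O)[N:7]=[N+:2]=[N-:6]`. It holds a chain of three nitrogens. N7 carries the methanesulfonyl group, N2 stands in the middle with a formal positive charge, and N6 is the bare terminal atom with a formal negative charge. Now look at the alkene: `C[C:4](CO)=[CH2:8]`. The double bond joins C4 and C8. C4 carries a methyl group and a hydroxymethyl group, and C8 is a methylene end with two hydrogens. So the two ends of the azide differ, the two ends of the double bond differ, and the molecules can meet in two ways.

One way is the substituted carbon at terminal nitrogen path: `CS(=O)(=O)[N:7]=[N+:2]=[N-:6].C[C:4](CO)=[CH2:8]>>CS(=O)(=O)[N:7]1[N:2]=[N:6][C@@:4](C)(CO)[CH2:8]1`. Here N7-C8 forms and N6-C4 forms. In that product, C4 with its two groups is joined to the bare nitrogen N6, and the methylene carbon C8 is joined to N7, which keeps its sulfonyl group. The other way is the substituted carbon at substituted nitrogen path: `CS(=O)(=O)[N:7]=[N+:2]=[N-:6].C[C:4](CO)=[CH2:8]>>CS(=O)(=O)[N:7]1[N:2]=[N:6][CH2:8][C@@:4]1(C)CO`. Here N7-C4 forms and N6-C8 forms. In that product, C4 is joined to N7, and the methylene carbon C8 is joined to N6. Each way gives a ring of five atoms, built from N7, N2, N6, C4 and C8. On both paths C4-C8 drops to a single bond, and N7-N2 drops to a single bond.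

That leaves three questions open. How far have the forming bonds come at each transition state? How high is each barrier? And in what do the two transition states differ?

Let me begin with how far the bonds have come, and with what the terms mean: the bond orders are of Wiberg's kind, in the IAO basis and the charges are IAO charges, at B3LYP-D3(BJ)/def2-SVP. On both paths the reacting atoms form a ring of five atoms at the transition state. Taking the paths in the order above, the two forming bonds have made 34% of their change in bond order on average at the transition state of the substituted carbon at terminal nitrogen path. For the other path, the two forming bonds have made 31% of their change in bond order on average at the transition state of the substituted carbon at substituted nitrogen path. As for the position along each path, the transition state is early in both paths.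

Now we can turn to the heights. Here is the convention for them: unless something else is named, an energy here is an electronic energy at ωB97M-V/def2-TZVP on geometries from B3LYP-D3(BJ)/def2-SVP in the gas phase and a barrier is counted from the separated molecules. Both paths begin from the same two molecules, and going from the substituted carbon at substituted nitrogen path to the substituted carbon at terminal nitrogen path raises the barrier in electronic energy above the separated molecules at ωB97M-V/def2-TZVP//B3LYP-D3(BJ)/def2-SVP in the gas phase by 4.5 kcal/mol, from 15.9 kcal/mol to 20.4 kcal/mol. The substituted carbon at substituted nitrogen path is favoured over the substituted carbon at terminal nitrogen path, of the paths computed. A second comparison of barriers stands beside that one: the barrier in electronic energy above the separated molecules at B3LYP-D3(BJ)/def2-SVP in the gas phase on the substituted carbon at terminal nitrogen path, 12.1 kcal/mol, is higher than that on the substituted carbon at substituted nitrogen path, 5.8 kcal/mol. Turning to the products, the reaction energy in electronic energy between the separate, relaxed molecules of the two sides at ωB97M-V/def2-TZVP//B3LYP-D3(BJ)/def2-SVP in the gas phase on the substituted carbon at terminal nitrogen path, -33.4 kcal/mol, is higher than that on the substituted carbon at substituted nitrogen path, -35.6 kcal/mol.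

What about the transition states themselves? Start with how evenly the two forming bonds are placed, and here the synchronicity at the transition state of the substituted carbon at substituted nitrogen path, 0.81, is smaller than that at the transition state of the substituted carbon at terminal nitrogen path, 0.99.

Each path joins N7 and N6 to different carbons. The charges on the four atoms that make the new bonds come next. The transition state of the first path we drew has -0.25 e on C8 at the transition state of the substituted carbon at terminal nitrogen path and 0.00 e on C4. The transition state of the second has 0.08 e on C4 at the transition state of the substituted carbon at substituted nitrogen path and -0.30 e on C8. For the terminal atom N6, the charge on N6 at the transition state of the substituted carbon at substituted nitrogen path, -0.12 e, is more positive than that at the transition state of the substituted carbon at terminal nitrogen path, -0.15 e. For N7, the atom that carries the methanesulfonyl group, the charge on N7 at the transition state of the substituted carbon at substituted nitrogen path, -0.50 e, is more negative than that at the transition state of the substituted carbon at terminal nitrogen path, -0.43 e.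

Does the charge on N7 at the transition state go along with the barrier in this pair?

In this pair the lower barrier in electronic energy above the separated molecules at ωB97M-V/def2-TZVP//B3LYP-D3(BJ)/def2-SVP in the gas phase goes with the more negative charge on N7 at the transition state.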